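`N#CCC(=O)[N:5]=[S@@:9](c1ccccc1)[CH2:7][CH3:4]`

Start with what sits at the reacting atoms. Sulfur S9 carries three groups: a phenyl ring, an ethyl group and N5. The link from sulfur to N5 is drawn double, and S9 is drawn as a stereocentre with a defined configuration. N5 has one further substituent, an acyl group, attached through its carbonyl carbon. On the far side of that carbonyl stands a methylene group, and this methylene carries a cyano group. The step as drawn, with labels on the reacting atoms, is `N#CCC(=O)[N:5]=[S@@:9](c1ccccc1)[CH2:7][CH3:4]>>[CH2:4]=[CH2:7].N#CCC(=O)[NH:5][S:9]c1ccccc1`.

As drawn, from left to right, this step is a syn elimination of a sulfilimine over five centres, the nitrogen taking the beta hydrogen, giving an alkene and a sulfenamide.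

The ethyl group supplies two of the reacting atoms. C7 is its methylene carbon, the one bonded to S9. C4 is its methyl carbon, and H4 is one of the three hydrogens on C4. The five centres are H4, C4, C7, S9 and N5. One bond forms and two break. H4-C4 breaks, and C7-S9 breaks as well, which cuts the two-carbon unit away from sulfur. H4-N5 is the new bond. C4-C7 rises to a double bond, giving ethene as a separate molecule. The sulfur-nitrogen link, drawn double in the reactant, is drawn single in the other product. There N5 bears the former H4, the acyl group and S9, while S9 bears N5 and the phenyl ring, and the sulfur is no longer drawn as a stereocentre.

The two barriers told here count from the reactant at its lowest located minimum; in this class one molecule passes through the saddle point; all at B3LYP-D3(BJ)/def2-SVP, geometries and harmonic frequencies too, as an ideal gas at 298.15 K and 1 atm. Three terms lead from the electronic barrier to the free energy of activation: zero-point energy, thermal enthalpy, and minus the temperature times the entropy, each as a change. This step's barrier: 25.5 kcal/mol in electronic energy, 22.3 kcal/mol in free energy; the correction is -3.2 kcal/mol. Counted over 95 of the class's steps, the correction has a median of -3.6 kcal/mol; the middle four fifths reach from -4.2 kcal/mol to -3.1 kcal/mol; the step told here lies inside that range. Taking 3.6 kcal/mol off the electronic barrier of each of these steps gave the one in free energy to within 0.6 kcal/mol in at least four cases in five: the margin to keep. Checked on this step itself: 21.9 kcal/mol from the rule, 22.3 kcal/mol from the calculation, a distance of 0.4 kcal/mol, inside the margin. This step's electronic barrier is better taken from ωB97M-V/def2-TZVP, which on the same geometries gives 36.2 kcal/mol.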